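Start with what is drawn. `[CH:5]#[N+:1][NH-:2]` is a chain of three atoms: C5 at one end, N1 in the middle and N2 at the other end. C5 carries one hydrogen and is triply bonded to N1, N1 bears the formal plus charge, and N2 bears one hydrogen and the formal minus charge. Neither end has any group beyond that hydrogen. The partner, `[CH2:3]=[CH:9]C1CCC1`, is an alkene with two different ends. C9 carries one hydrogen and a cyclobutyl ring, and C3 is a plain methylene end. The cyclobutyl ring therefore sits directly on a reacting atom, and the only thing that separates the two alkene ends as drawn is that ring.

Two ends on each molecule give two ways of joining up. One way is `[CH:5]#[N+:1][NH-:2].C1CC([CH:9]=[CH2:3])C1>>C1CC([C@@H:9]2[NH:2][N:1]=[CH:5][CH2:3]2)C1`: C5-C3 forms and N2-C9 forms, and the product `C1=NN[C@@H](C2CCC2)C1` has the cyclobutyl ring on the saturated carbon next to the nitrogen that carries hydrogen. The other way is `[CH:5]#[N+:1][NH-:2].C1CC([CH:9]=[CH2:3])C1>>C1CC([C@@H:9]2[CH:5]=[N:1][NH:2][CH2:3]2)C1`: C5-C9 forms and N2-C3 forms, and the product `[CH:5]1=[N:1][NH:2][CH2:3][C@@H:9]1C1CCC1` has the cyclobutyl ring on the carbon next to the carbon-nitrogen double bond. Each product is a ring of five atoms: C3, C5, C9, N1 and N2. Either way two bonds form, the C3-C9 double bond drops to a single bond, and the C5-N1 triple bond drops to a double bond.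

The forecaster reasoned that C5 would carry the larger orbital coefficient and would be the more electrophilic end. It thought that the alkyl ring would push the donating orbital of the alkene out toward C3. The best orbital match should therefore pair C5 with C3 and N2 with C9. The forecaster argued that the cyclobutyl ring on C9 would sit more comfortably beside the slender nitrogen end than beside C5. The forecaster expected that the path joining C9 to N2 would have the lower barrier.

For the energies, the level is ωB97M-V/def2-TZVP//B3LYP-D3(BJ)/def2-SVP in the gas phase and the energies are given in electronic energy, unless something else is named; a barrier is counted from the separated molecules. As to the two paths, the blind forecast that the substituted carbon at nitrogen path would have the lower barrier does not hold: the barrier in electronic energy above the separated molecules at ωB97M-V/def2-TZVP//B3LYP-D3(BJ)/def2-SVP in the gas phase on the substituted carbon at nitrogen path, 7.3 kcal/mol, and that on the substituted carbon at carbon path, 8.2 kcal/mol, are about the same.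

Now the saddle points themselves. On each path the reacting atoms form a ring of five atoms there. To follow the new bonds, by bond order is meant the Wiberg bond order in the IAO basis, at B3LYP-D3(BJ)/def2-SVP. Where C9 meets N2, the optimised structure has C5-C3 at 2.28 Å and N2-C9 at 2.49 Å at the transition state of the substituted carbon at nitrogen path. C5-C3 has covered 27% of the way to its product bond order, and N2-C9 has covered 20% of the way to its product bond order. Where C9 meets C5, the saddle point has C5-C9 at 2.31 Å and N2-C3 at 2.41 Å at the transition state of the substituted carbon at carbon path. C5-C9 has covered 26% of the way to its product bond order, and N2-C3 has covered 23% of the way to its product bond order. Reading the two saddle points side by side, the transition state is early in both paths.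

Back to the energy gap. Put as a single figure, the barrier in electronic energy above the separated molecules at ωB97M-V/def2-TZVP//B3LYP-D3(BJ)/def2-SVP in the gas phase of the substituted carbon at carbon path and that of the substituted carbon at nitrogen path lie 0.9 kcal/mol apart, which counts as about the same. The substituted carbon at nitrogen path and the substituted carbon at carbon path lie too close to name a winner. Once the rings are closed, the reaction energy in electronic energy between the separate, relaxed molecules of the two sides at ωB97M-V/def2-TZVP//B3LYP-D3(BJ)/def2-SVP in the gas phase on the substituted carbon at carbon path, -67.2 kcal/mol, is higher than that on the substituted carbon at nitrogen path, -69.1 kcal/mol. For the same two saddle points, the barrier in electronic energy above the separated molecules at B3LYP-D3(BJ)/def2-SVP in the gas phase on the substituted carbon at nitrogen path, 3.6 kcal/mol, is lower than that on the substituted carbon at carbon path, 5.1 kcal/mol.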